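The reaction as drawn is `C[C:6]1=[CH:10][CH2:9][CH2:12][CH:3]=[C:11]1c1ccncc1.[CH:13]#[CH:4]>>C[c:6]1[cH:10][cH:9][cH:12][cH:3][c:11]1-c1ccncc1.[CH2:13]=[CH2:4]`. The ring partner, `C[C:6]1=[CH:10][CH2:9][CH2:12][CH:3]=[C:11]1c1ccncc1`, is a six-membered carbon ring in which two neighbouring carbons, C9 and C12, each hold a hydrogen that moves: H9 sits on C9 and H12 on C12. Beside C9 stands C10, which is double-bonded to C6, and C6 carries the methyl group. Beside C12 stands C3, which is double-bonded to C11, and C11 carries the pyridine ring. C6 and C11 are bonded to each other, and neither substituent stands on C9 or C12. The other partner, `[CH:13]#[CH:4]`, is two carbons, C13 and C4, joined by a triple bond, each with one hydrogen of its own.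

Setting the two sides of the drawing against each other gives the changes. H9 leaves C9 and H12 leaves C12, so H9-C9 and C12-H12 break. H9 goes to C13 and H12 to C4, so H9-C13 and H12-C4 form. C13-C4 is drawn as a double bond on the right, and the six-membered ring is drawn there as a benzene ring that still carries its two substituents on C6 and C11. As drawn, from left to right, this step is a transfer of two hydrogens from a cyclohexadiene to an alkyne, drawn as one step.

What the step costs and how the four bonds move can be read along the path. The level is B3LYP-D3(BJ)/def2-SVP in the gas phase, the energies are given in electronic energy and a barrier is counted from the complex of the two partners, unless something else is named. Bond orders are Wiberg bond orders in the IAO basis and charges are IAO charges. Look at H9 and H12, each with the carbon that holds it and the carbon that receives it. 6% of the way along the stretch of the path in which the bonds change, the electronic energy at B3LYP-D3(BJ)/def2-SVP in the gas phase lies 14.7 kcal/mol above the complex of the two partners; H9-C13 measures 1.92 Å (bond order 0.05), H12-C4 measures 1.92 Å (0.05), H9-C9 measures 1.10 Å (0.88), C12-H12 measures 1.10 Å (0.88).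

Where on this stretch does the transition state lie? The transition state is reached at 49% of the stretch of the path in which the bonds change. The saddle point comes with a barrier of 27.6 kcal/mol at B3LYP-D3(BJ)/def2-SVP in the gas phase, in electronic energy, above the complex of the two partners. For the same path the calculation also gives a barrier of 37.2 kcal/mol at ωB97M-V/def2-TZVP//B3LYP-D3(BJ)/def2-SVP in the gas phase, in electronic energy, above the complex of the two partners.

How far have the four bonds come at the transition state? Early or late is judged here by the bond orders: on average the four forming and breaking bonds have come 34% of their way at the transition state (early under 40%, late over 60%), which makes it early; the place on the way, in per cent of the stretch, is a second measure.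

Do the four bonds stand level with one another there? At the transition state, H9-C13, H12-C4, H9-C9 and C12-H12 are about equally far along.

Within each pair, H9-C9 with C12-H12 and H9-C13 with H12-C4, do the bonds change one after the other or in step? Along the path C12-H12 and H9-C9 change together, and along the path H12-C4 and H9-C13 change together. Along the path the bonds change in one stage.

Now look at H9 and H12 again, and at C9, C12, C13 and C4. 100% of the way along the stretch of the path in which the bonds change, the electronic energy at B3LYP-D3(BJ)/def2-SVP in the gas phase lies 33.4 kcal/mol below the complex of the two partners; H9-C13 measures 1.08 Å (bond order 0.90), H12-C4 measures 1.08 Å (0.90), H9-C9 measures 1.86 Å (0.05), C12-H12 measures 1.87 Å (0.05). The path goes on beyond the point at 100% of that stretch: the energy there is still 22.1 kcal/mol above the minimum at the product end of the path. The step comes to a -55.5 kcal/mol reaction energy at B3LYP-D3(BJ)/def2-SVP in the gas phase, in electronic energy, between the minima at the two ends of the path.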